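`CC(=O)[C:8]#[N+:3][O-:2].O=C[CH:5]=[CH2:7]`

I start with the bonds. C8-C5 forms. O2-C7 forms. That is the whole list of new bonds, and nothing is cut outright.

Now the structures. One partner is `CC(=O)[C:8]#[N+:3][O-:2]`. Its C8 carries an acetyl group on one side and a triple bond to N3 on the other. N3 bears the positive formal charge, O2 the negative one. The other partner is `O=C[CH:5]=[CH2:7]`. Its C5 carries the aldehyde group, and C7 is the methylene end of the alkene.

I join the ends. C8 goes to C5, the carbon with the aldehyde. O2 goes to C7. I trace the chain: C8, N3, O2, C7, C5, and back to C8. So a ring closes, and the drawn product `CC(=O)[C:8]1=[N:3][O:2][CH2:7][C@H:5]1C=O` has it as a ring of five atoms. At the transition state the reacting atoms also form a ring of five atoms.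

The remaining bonds adjust. C8-N3 drops to a double bond. C5-C7 drops to a single bond. The formal charges on N3 and O2 are gone in the product. C5 becomes a stereocentre bearing the aldehyde group.

What is open? How do the bonds change along the path, in how many stages? Where on the path does the transition state lie? How high is the barrier?

I fix my conventions. For energies, the level is B3LYP-D3(BJ)/def2-SVP in the gas phase and the energies are given in electronic energy, unless something else is named; a barrier is counted from the complex of the two partners. For the bonds, bond orders are Wiberg bond orders in the IAO basis.

I take the stage question and keep the answer: along the path the bonds change in one stage.

Now I walk the path from the reactant end. I stop on the climb and look at the two gaps that must close, from C8 to C5 and from O2 to C7. There, at 27% of the stretch of the path in which the bonds change the electronic energy at B3LYP-D3(BJ)/def2-SVP in the gas phase is 11.4 kcal/mol above the complex of the two partners, with C8-C5 at 2.38 Å (bond order 0.15), O2-C7 at 2.31 Å (0.17).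

Next question: where is the top? In the calculation, the transition state comes at 41% of the stretch of the path in which the bonds change. And judged by how far the bond changes have come, the transition state is early.

How high is that top? The path's own summit stands at a barrier of 13.1 kcal/mol in electronic energy above the complex of the two partners at B3LYP-D3(BJ)/def2-SVP in the gas phase. On the same geometry, the second level yields a barrier of 15.7 kcal/mol in electronic energy above the complex of the two partners at ωB97M-V/def2-TZVP//B3LYP-D3(BJ)/def2-SVP in the gas phase.

I go on past the top. How far along must I go until each new bond has made the middle of its change? For the carbon-carbon bond, C8-C5 reaches half of its change at 55% of the stretch of the path in which the bonds change. For the oxygen-carbon bond, O2-C7 reaches half of its change at 57% of that stretch.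

One stop remains, near the product end. I look again at the same two contacts, which now belong to the ring, and at the energy beside them. Here, at 98% of the stretch of the path in which the bonds change the electronic energy at B3LYP-D3(BJ)/def2-SVP in the gas phase is 21.8 kcal/mol below the complex of the two partners, with C8-C5 at 1.63 Å (bond order 0.90), O2-C7 at 1.58 Å (0.85).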